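The bonds to be made and broken stand in the drawn reaction `CCC(=O)[N-:1][N+:6](C)=[CH2:8].c1csc([C:9]#[CH:4])c1>>CCC(=O)[N:1]1[N:6](C)[CH2:8][CH:4]=[C:9]1c1cccs1`: C8-C4 and N1-C9 form, none of the drawn connections breaks outright, C8-N6 drops to a single bond, and C4-C9 drops to a double bond. As drawn, from left to right, this step is a 1,3-dipolar cycloaddition of an azomethine imine to an alkyne. In the azomethine imine `[CH2:8]=[N+:6](C)[N-:1]C(=O)CC`, N1 and N6 are bonded to each other. N1 carries the formal negative charge and a propanoyl group, attached through its carbonyl carbon. N6 carries the formal positive charge and a methyl group, and it is double-bonded to C8, a methylene end with two hydrogens. The alkyne `[CH:4]#[C:9]c1cccs1` is terminal: C4 bears one hydrogen, and C9 bears a thiophene ring, attached through a ring carbon adjacent to the sulfur. The pairing of the reacting atoms is C8 with C4 and N1 with C9, which places the thiophene-bearing carbon on the nitrogen that holds the propanoyl group. The product `CCC(=O)[N:1]1[C:9](c2cccs2)=[CH:4][CH2:8][N:6]1C` contains a new five-membered ring made of N1, N6, C8, C4 and C9, and both nitrogens are now formally neutral. In that ring, C8 is a methylene between N6 and C4, C4 bears its hydrogen, and C9 bears the thiophene ring and is bonded to N1. One level throughout, B3LYP-D3(BJ)/def2-SVP, gas phase, geometries and harmonic frequencies included; in this class two molecules meet at the saddle point; each barrier is taken from the separated molecules. At absolute zero the vibrations still hold energy, the zero-point energy; its change up to the saddle point corrects the electronic barrier. This step's barrier is 5.0 kcal/mol in electronic energy and 5.6 kcal/mol with zero-point energy: a correction of +0.6 kcal/mol. Four in five of 65 counted steps of the class show a correction from +0.7 kcal/mol to +1.2 kcal/mol, median +1.0 kcal/mol; this step's correction lies under that range. A margin of 0.3 kcal/mol around the electronic barrier plus 1.0 kcal/mol took in at least four in five of these steps: keep it for a further step. Tried on this step: 5.0 kcal/mol and 1.0 kcal/mol add up to 6.0 kcal/mol; the calculation gives 5.6 kcal/mol: 0.4 kcal/mol off, outside the margin. B3LYP-D3(BJ)/def2-SVP puts this step's electronic barrier too low: on the same geometries ωB97M-V/def2-TZVP gives 12.0 kcal/mol.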